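`C[C@:4]1(c2cccnc2)[CH:5]=[CH:6][C:1]1=O`

I start with the groups. C4 carries a methyl group and a pyridine ring. C4 is also bonded to C1, the carbonyl carbon, and to C5. C5 and C6 each carry one hydrogen and share a double bond. The ring has four atoms.

I write the step down: `C[C@:4]1(c2cccnc2)[CH:5]=[CH:6][C:1]1=O>>C/[C:4](c1cccnc1)=[CH:5]/[CH:6]=[C:1]=O`.

As drawn, from left to right, this step is an electrocyclic ring opening of a cyclobutenone to a vinylketene.

I commit to the bookkeeping now. C1-C4 breaks. C5-C4 rises to a double bond. C1-C6 rises to a double bond. C6-C5 drops to a single bond. C1 ends up as the middle carbon of the ketene.

How hard should this be? The forecaster reasoned that the height would depend on how readily C1-C4 could begin to break. It reasoned that the small ring would make this break easier than an ordinary cleavage. It expected the pyridine ring and the methyl group to steady the partial radical or allylic character developing at C4. The forecaster thought the carbonyl would help by accepting electron density as the bond broke. It expected this substituted ring to open more easily than a bare cyclobutenone.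

And the two ends? The forecaster reasoned that opening the ring would release energy. It expected the product to gain conjugation from the pyridine ring through the diene to the ketene. The forecaster argued that a ketene would be less stable than a ketone and that the lost ring bond would cost energy. It judged that these effects would nearly cancel, and it expected the open vinylketene to sit above the closed cyclobutenone.

Now I need an energy, and the level is ωB97M-V/def2-TZVP//B3LYP-D3(BJ)/def2-SVP in the gas phase and the energies are given in electronic energy, unless something else is named; a barrier is counted from the minimum at the reactant end of the path.

I begin with the bare climb. The calculation gives a barrier in electronic energy above the minimum at the reactant end of the path at ωB97M-V/def2-TZVP//B3LYP-D3(BJ)/def2-SVP in the gas phase that comes to 28.5 kcal/mol.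

On the height of that climb, the blind forecast of 27.0 kcal/mol for the barrier in electronic energy above the minimum at the reactant end of the path at ωB97M-V/def2-TZVP//B3LYP-D3(BJ)/def2-SVP in the gas phase came out 1.5 kcal/mol too low, which counts as a hit.

I move on to the zero-point energy. This kind of energy brings a barrier in electronic energy with zero-point energy above the minimum at the reactant end of the path at ωB97M-V/def2-TZVP//B3LYP-D3(BJ)/def2-SVP in the gas phase that comes to 26.6 kcal/mol.

Enthalpy is my next stop, with a barrier in enthalpy above the minimum at the reactant end of the path at ωB97M-V/def2-TZVP//B3LYP-D3(BJ)/def2-SVP in the gas phase that comes to 26.7 kcal/mol.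

The free energy of activation is the gap in free energy between the transition state and the reactant minimum, the quantity that enters a rate expression.

I write down a barrier in free energy (harmonic, 1 atm) above the minimum at the reactant end of the path at ωB97M-V/def2-TZVP//B3LYP-D3(BJ)/def2-SVP in the gas phase that comes to 26.5 kcal/mol.

The treatment of low modes is my next question, and the answer is a barrier in free energy (low modes after Grimme, 1 atm) above the minimum at the reactant end of the path at ωB97M-V/def2-TZVP//B3LYP-D3(BJ)/def2-SVP in the gas phase that comes to 26.5 kcal/mol.

I turn to the standard state and note a barrier in free energy (low modes after Grimme, 1 M) above the minimum at the reactant end of the path at ωB97M-V/def2-TZVP//B3LYP-D3(BJ)/def2-SVP in the gas phase that comes to 26.5 kcal/mol.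

Its harmonic counterpart is a barrier in free energy (harmonic, 1 M) above the minimum at the reactant end of the path at ωB97M-V/def2-TZVP//B3LYP-D3(BJ)/def2-SVP in the gas phase that comes to 26.5 kcal/mol.

Where does the step lead?

One value is a reaction energy in electronic energy between the minima at the two ends of the path at B3LYP-D3(BJ)/def2-SVP in the gas phase that comes to -7.4 kcal/mol.

The other is a reaction energy in electronic energy between the minima at the two ends of the path at ωB97M-V/def2-TZVP//B3LYP-D3(BJ)/def2-SVP in the gas phase that comes to -4.0 kcal/mol.

The blind forecast of 4.0 kcal/mol for the reaction energy in electronic energy between the minima at the two ends of the path at ωB97M-V/def2-TZVP//B3LYP-D3(BJ)/def2-SVP in the gas phase came out 8.0 kcal/mol too high.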